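In `COc1ccccc1[S@@:5]([CH2:4][CH:6]=[CH2:2])=[O:9]>>COc1ccccc1[S:5][O:9][CH2:2][CH:6]=[CH2:4]`, a new bond C2-O9 forms. In the same step, C4-S5 breaks. As drawn, from left to right, this step is a [2,3]-sigmatropic rearrangement of an allylic sulfoxide or selenoxide (the Mislow-Evans type). The reactant `[CH2:2]=[CH:6][CH2:4][S@@:5](=[O:9])c1ccccc1OC` is a sulfoxide: S5 carries O9, drawn with a double bond, the methylene carbon C4 of an allyl group, and a benzene ring, and its configuration is drawn as defined. The allyl group runs from C4 through the methine carbon C6 to the terminal methylene carbon C2, with the double bond drawn between C6 and C2. On the benzene ring, the carbon next to the one bearing sulfur carries a methoxy group; neither the ring nor the methoxy group contains a bond that changes. No formal charge is drawn on any atom on either side. In the reactant, O9 and C2 are not bonded: the path between them runs through S5, C4 and C6. Beyond the bond that forms and the bond that breaks, three bonds change order as drawn. C6-C4 rises to a double bond, C2-C6 drops to a single bond, and S5-O9 drops to a single bond. At the saddle point the reacting atoms form a ring of five atoms: S5, O9, C2, C6 and C4. The product `[CH2:4]=[CH:6][CH2:2][O:9][S:5]c1ccccc1OC` is a sulfenate ester with no configuration drawn at sulfur. Its new bond is C2-O9, so O9 links S5 to an allyl group attached through C2 and ending in the methylene carbon C4, and S5 now bears two groups, O9 and the methoxy-substituted benzene ring. Electronic energies in the gas phase, barriers from the reactant at its lowest located minimum; both levels on geometries from B3LYP-D3(BJ)/def2-SVP. This step's barrier is 23.5 kcal/mol at M06-2X/def2-TZVP and 24.5 kcal/mol at ωB97M-V/def2-TZVP: it moves by +1.0 kcal/mol. Eight of ten of the 63 steps of its class computed alike show a move between -0.3 kcal/mol and +1.0 kcal/mol, with a median of +0.4 kcal/mol: this step lies at the upper edge of that span. The class's median move, +0.4 kcal/mol, is small: what counts on a next step of this class computed alike is the allowance: the barrier at M06-2X/def2-TZVP with the median added came within 0.7 kcal/mol of the barrier at ωB97M-V/def2-TZVP in eight of ten or more of these steps. On this step itself 23.5 kcal/mol with the median added gives 23.9 kcal/mol, 0.6 kcal/mol from the 24.5 kcal/mol at ωB97M-V/def2-TZVP: within that allowance; with nothing added the two barriers lie 1.0 kcal/mol apart; this step is itself among the 63 steps counted.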